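Which carbon of the triple bond in `C[C:5]#[CH:8]` takes the sulfur of `Fc1ccccc1[S:4][OH:6]`?

The two ends of the triple bond are distinct. C5 carries the methyl group, and C8 carries a hydrogen of its own. The partner has a sulfur, S4, bonded to a benzene ring and to the oxygen O6, and O6 holds H6, the hydrogen that has to move. The ring bears a fluorine on the carbon next to the one bonded to S4, and nothing on the ring changes in the reaction. S4 adds to one end of the triple bond and H6 to the other, and O6 stays on S4 in both products, drawn there with a double bond. On either path two bonds form and one breaks, and the carbon-carbon triple bond becomes a double bond.

Two outcomes are open. Sulfur can go to C5, as drawn in `C[C:5]#[CH:8].Fc1ccccc1[S:4][OH:6]>>C[C:5](=[CH2:8])[S@:4](c1ccccc1F)=[O:6]`. Here C5-S4 and C8-H6 form and O6-H6 breaks. In the product, `[CH2:8]=[C:5](C)[S@@:4](=[O:6])c1ccccc1F`, C8 ends with two hydrogens, the former H6 and the one it began with, and C5 holds the methyl group and S4. Call this the C5-S4 path. Sulfur can also go to C8, as drawn in `C[C:5]#[CH:8].Fc1ccccc1[S:4][OH:6]>>C/[CH:5]=[CH:8]/[S@@:4](c1ccccc1F)=[O:6]`. Here C8-S4 and C5-H6 form and O6-H6 breaks. In the product, `C/[CH:5]=[CH:8]/[S@:4](=[O:6])c1ccccc1F`, C5 holds the methyl group and the former H6, and C8 holds its original hydrogen and S4. Call this the C8-S4 path.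

Three questions are open. How high does each transition state stand above the separated molecules? What gap lies between the two? And in what do the two saddle points differ?

The bond changes come first, and bond orders are Wiberg bond orders in the IAO basis and charges are IAO charges, at B3LYP-D3(BJ)/def2-SVP. On the C5-S4 path, S4 has to reach C5, and H6 has to pass from O6 to C8. How do these changes compare at the saddle point? C8-H6 and C5-S4 are about equally far along at the transition state of the sulfur at more substituted carbon path. For the transfer of H6, O6-H6 and C8-H6 are about equally far along at the transition state of the sulfur at more substituted carbon path. The C8-S4 path carries H6 from O6 to C5. How do the bond that H6 leaves and the bond that it enters compare there? O6-H6 and C5-H6 are about equally far along at the transition state of the sulfur at less substituted carbon path. As for the place of each saddle point along its path, the transition state is central in both paths.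

Now the heights. Unless something else is named, an energy here is an electronic energy at ωB97M-V/def2-TZVP on geometries from B3LYP-D3(BJ)/def2-SVP in the gas phase and a barrier is counted from the separated molecules. Both paths start from the same two molecules. In the calculation, going from the sulfur at less substituted carbon path to the sulfur at more substituted carbon path lowers the barrier in electronic energy above the separated molecules at ωB97M-V/def2-TZVP//B3LYP-D3(BJ)/def2-SVP in the gas phase by 3.7 kcal/mol, from 16.8 kcal/mol to 13.1 kcal/mol. The sulfur at more substituted carbon path is favoured over the sulfur at less substituted carbon path, of the paths computed.

What sets the two transition states apart? The two paths are about the same in the mean share of their change in bond order that the three forming and breaking bonds have made, the charge on O6, the charge on H6 and the synchronicity, all at the transition state. The charges on the reacting atoms remain to be read. What charge does each carbon of the former triple bond carry at each saddle point? The calculation places -0.35 e on C8 at the transition state of the sulfur at more substituted carbon path beside 0.02 e on C5. The other path shows -0.15 e on C5 at the transition state of the sulfur at less substituted carbon path beside -0.20 e on C8. S4 bonds to a carbon on both paths, and its charge can be set side by side in the same way. The charge on S4 at the transition state of the sulfur at less substituted carbon path, 0.67 e, is more positive than that at the transition state of the sulfur at more substituted carbon path, 0.63 e.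

What of the two end points? Turning to the products, the calculation has it that the reaction energy in electronic energy between the separate, relaxed molecules of the two sides at ωB97M-V/def2-TZVP//B3LYP-D3(BJ)/def2-SVP in the gas phase on the sulfur at less substituted carbon path, -28.4 kcal/mol, and that on the sulfur at more substituted carbon path, -29.0 kcal/mol, are about the same. For a second reading of the same two saddle points, the barrier in electronic energy above the separated molecules at B3LYP-D3(BJ)/def2-SVP in the gas phase on the sulfur at less substituted carbon path, 11.2 kcal/mol, is higher than that on the sulfur at more substituted carbon path, 6.6 kcal/mol.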